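`c1ccc(/[CH:4]=[CH:9]\[O:1][CH2:8][CH:5]=[CH2:2])nc1`

I begin with the bonds. C4-C2 forms. O1-C8 breaks. Those are the one bond made and the one bond lost, and I hold on to them.

Now the molecule itself, `c1ccc(/[CH:4]=[CH:9]\[O:1][CH2:8][CH:5]=[CH2:2])nc1`. O1 links two arms. On one side is C9, double-bonded to C4, and C4 carries the pyridine ring. On the other side is the methylene C8, then C5, then the terminal C2. I walk round: O1, C9, C4, C2, C5, C8, and again O1. Six atoms. At the transition state the reacting atoms form a ring of six atoms, and its shape is a chair.

The other four bonds shift as the drawing demands. C9-O1 rises to a double bond, which gives the aldehyde. C8-C5 rises to a double bond, the new terminal alkene. C4-C9 drops to a single bond. C5-C2 drops to a single bond. The result is `c1ccc([C@H:4]([CH2:2][CH:5]=[CH2:8])[CH:9]=[O:1])nc1`, with C4 now a stereocentre bearing the pyridine ring, the aldehyde carbon and the allyl chain.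

That settles what moves. Open questions remain. How high is the saddle point? Counted from where? How does the number depend on the level applied to the same geometries? Does a continuum solvent move it?

An energy needs a convention. Here it is: the level is ωB97M-V/def2-TZVP//B3LYP-D3(BJ)/def2-SVP in the gas phase and the energies are given in electronic energy, unless something else is named; a barrier is counted from the reactant at its lowest located minimum.

With that fixed, the calculation finds a 30.4 kcal/mol barrier in electronic energy above the reactant at its lowest located minimum at ωB97M-V/def2-TZVP//B3LYP-D3(BJ)/def2-SVP in the gas phase.

Next, the starting point. There is one reactant molecule here. I change where the count begins. Now I get a 30.4 kcal/mol barrier in electronic energy above the minimum at the reactant end of the path at ωB97M-V/def2-TZVP//B3LYP-D3(BJ)/def2-SVP in the gas phase.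

Next, the level. I keep the geometries and change only the energy method. Side by side: on the geometries optimised at B3LYP-D3(BJ)/def2-SVP, the saddle point's and those of the minima on both sides, the barrier in electronic energy above the reactant at its lowest located minimum in the gas phase comes to 24.7 kcal/mol at B3LYP-D3(BJ)/def2-SVP, 28.5 kcal/mol at B3LYP/6-31G(d), 27.2 kcal/mol at PBE0-D3(BJ)/def2-TZVP and 30.4 kcal/mol at ωB97M-V/def2-TZVP.

I read two of these as shifts against the geometry's own level. Set against B3LYP-D3(BJ)/def2-SVP, B3LYP/6-31G(d)//B3LYP-D3(BJ)/def2-SVP raises the barrier, counted from the reactant at its lowest located minimum, by 3.8 kcal/mol, both in electronic energy in the gas phase. Set against B3LYP-D3(BJ)/def2-SVP, PBE0-D3(BJ)/def2-TZVP//B3LYP-D3(BJ)/def2-SVP raises the barrier, counted from the reactant at its lowest located minimum, by 2.5 kcal/mol, both in electronic energy in the gas phase.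

Now the medium, and I take toluene to begin with. Going from the gas phase to a conductor-like polarizable continuum model of toluene at B3LYP-D3(BJ)/def2-SVP, in electronic energy, moves the barrier, counted from the reactant at its lowest located minimum, by 0.1 kcal/mol, which counts as about the same. With the other model, going from the gas phase to the SMD (solvation model based on density) continuum model of toluene at B3LYP-D3(BJ)/def2-SVP, in electronic energy, moves the barrier, counted from the reactant at its lowest located minimum, by 0.3 kcal/mol, which counts as about the same.

Then acetonitrile. Going from the gas phase to a conductor-like polarizable continuum model of acetonitrile at B3LYP-D3(BJ)/def2-SVP, in electronic energy, moves the barrier, counted from the reactant at its lowest located minimum, by 0.2 kcal/mol, which counts as about the same. And finally, going from the gas phase to the SMD (solvation model based on density) continuum model of acetonitrile at B3LYP-D3(BJ)/def2-SVP, in electronic energy, moves the barrier, counted from the reactant at its lowest located minimum, by 0.6 kcal/mol, which counts as about the same.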